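In `C[C-:9]([CH:1]=[CH2:8])[N+:5]#[C:4]C>>C[C:9]1=[CH:1][CH2:8][C:4](C)=[N:5]1`, the bond to be made is C4-C8, and every bond drawn on the left keeps its two atoms on the right. The step drawn here, read from left to right, is a 1,5-electrocyclisation of a C-vinyl nitrile ylide.

What stands on the left? `[CH2:8]=[CH:1][C-:9](C)[N+:5]#[C:4]C` is an open-chain molecule whose reacting atoms run C8, C1, C9, N5, C4. C8 is the methylene end of a vinyl group, and C1 of that group is bonded to C9. C9 bears a methyl group and the formal negative charge. N5 bears the formal positive charge and a triple bond to C4, which carries a second methyl group.

What stands on the right? `C[C:9]1=[CH:1][CH2:8][C:4](C)=[N:5]1` is a neutral five-membered ring of C9, C1, C8, C4 and N5. C8 is now a ring methylene bonded to C1 and C4.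

Which multiple bonds differ between the two sides? C1-C8 drops to a single bond. C9-C1 rises to a double bond. The triple bond from N5 to C4 is a double bond in the ring.

The geometries come from B3LYP-D3(BJ)/def2-SVP and stay the same at both levels; reaction energies are differences between the reactant and the product, each at its lowest located minimum; electronic energies in the gas phase are used throughout.

This step's reaction energy reads -42.4 kcal/mol at B3LYP-D3(BJ)/def2-SVP and -41.6 kcal/mol at B3LYP-D3(BJ)/def2-TZVP; the shift is +0.8 kcal/mol.

For this class (99 counted steps), shifts run from +0.6 kcal/mol to +1.9 kcal/mol in eight cases of ten, with a median of +1.2 kcal/mol; this step, one of those counted, lies inside that span.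

For a further step of this class, the class's rule gives that step's reaction energy at B3LYP-D3(BJ)/def2-TZVP as the one at B3LYP-D3(BJ)/def2-SVP plus 1.2 kcal/mol, allowing 0.7 kcal/mol, that span's farthest reach from its median; the margin tells how well the one level can stand in for the other in this class, not how accurate either is.

On this step: -42.4 kcal/mol plus 1.2 kcal/mol gives -41.2 kcal/mol, where B3LYP-D3(BJ)/def2-TZVP gives -41.6 kcal/mol; the two values lie 0.4 kcal/mol apart, inside the margin. With the geometries unchanged, a better level, ωB97M-V/def2-TZVP, gives this step a reaction energy of -52.0 kcal/mol.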